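`C[C:7]([CH:8]=[CH2:3])=[CH2:9].COC(=O)[CH:1]=[CH2:6]`

Two bonds have to be made here: C3-C6 forms, and C9-C1 forms. No bond of the drawn structures is broken outright. C3-C8 drops to a single bond, C7-C9 drops to a single bond, C6-C1 drops to a single bond, and C8-C7 rises to a double bond.

Which molecules bring these atoms? The diene `[CH2:3]=[CH:8][C:7](=[CH2:9])C` carries C3, C8, C7 and C9, with a methyl group on C7. The alkene `[CH2:6]=[CH:1]C(=O)OC` carries C1 and C6, with the ester group on C1. The product `COC(=O)[C@H:1]1[CH2:6][CH2:3][CH:8]=[C:7](C)[CH2:9]1` is a cyclohexene in which C1, the carbon that bears the ester group, is joined to C9, the neighbour of the methyl-bearing C7.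

What does the saddle point look like? There the reacting atoms form a ring of six atoms, the diene is s-cis and the approach is endo. This geometry, like the minima on both sides, was optimised at B3LYP-D3(BJ)/def2-SVP in the gas phase; every other level named below is a single point on those structures.

How high is the climb at the geometry's own level, and what does the ring closure give back? A convention comes before any energy: what follows is electronic energy at B3LYP-D3(BJ)/def2-SVP in the gas phase wherever nothing else is named, with each barrier counted from the separated molecules. For the saddle point the calculation finds a barrier of 9.6 kcal/mol in electronic energy above the separated molecules at B3LYP-D3(BJ)/def2-SVP in the gas phase. Across the whole step it gives a -47.0 kcal/mol reaction energy in electronic energy between the separate, relaxed molecules of the two sides at B3LYP-D3(BJ)/def2-SVP in the gas phase.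

What does the second basis set with the same functional say? The single points yield a barrier of 14.1 kcal/mol in electronic energy above the separated molecules at B3LYP-D3(BJ)/def2-TZVP//B3LYP-D3(BJ)/def2-SVP in the gas phase. Set against B3LYP-D3(BJ)/def2-SVP, B3LYP-D3(BJ)/def2-TZVP//B3LYP-D3(BJ)/def2-SVP raises the barrier, counted from the separated molecules, by 4.5 kcal/mol, both in electronic energy in the gas phase. The step as a whole comes out with a -38.5 kcal/mol reaction energy in electronic energy between the separate, relaxed molecules of the two sides at B3LYP-D3(BJ)/def2-TZVP//B3LYP-D3(BJ)/def2-SVP in the gas phase.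

And the two levels built on another functional? On the same structures there is a barrier of 7.8 kcal/mol in electronic energy above the separated molecules at PBE0-D3(BJ)/def2-SVP//B3LYP-D3(BJ)/def2-SVP in the gas phase. Set against B3LYP-D3(BJ)/def2-SVP, PBE0-D3(BJ)/def2-SVP//B3LYP-D3(BJ)/def2-SVP lowers the barrier, counted from the separated molecules, by 1.8 kcal/mol, both in electronic energy in the gas phase. Its partner with the other basis set has a barrier of 11.1 kcal/mol in electronic energy above the separated molecules at PBE0-D3(BJ)/def2-TZVP//B3LYP-D3(BJ)/def2-SVP in the gas phase. Set against B3LYP-D3(BJ)/def2-SVP, PBE0-D3(BJ)/def2-TZVP//B3LYP-D3(BJ)/def2-SVP raises the barrier, counted from the separated molecules, by 1.5 kcal/mol, both in electronic energy in the gas phase.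

Two levels remain; what do they make of this saddle point? One of them has a barrier of 13.9 kcal/mol in electronic energy above the separated molecules at ωB97X-D/def2-SVP//B3LYP-D3(BJ)/def2-SVP in the gas phase. Set against B3LYP-D3(BJ)/def2-SVP, ωB97X-D/def2-SVP//B3LYP-D3(BJ)/def2-SVP raises the barrier, counted from the separated molecules, by 4.3 kcal/mol, both in electronic energy in the gas phase. The remaining level has a barrier of 16.1 kcal/mol in electronic energy above the separated molecules at M06-2X/def2-TZVP//B3LYP-D3(BJ)/def2-SVP in the gas phase. Set against B3LYP-D3(BJ)/def2-SVP, M06-2X/def2-TZVP//B3LYP-D3(BJ)/def2-SVP raises the barrier, counted from the separated molecules, by 6.4 kcal/mol, both in electronic energy in the gas phase.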